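What happens to the ring in `C[C@@:6]1(Oc2ccccc2)[CH:4]=[CH:8][CH2:3]1>>C/[C:6](Oc1ccccc1)=[CH:4]\[CH:8]=[CH2:3]`, and how high is the barrier for it?

Start with the groups on the ring as drawn. C6 is a saturated ring carbon, and it carries a methyl group and a phenoxy group, the latter attached through its oxygen. The two ring neighbours of C6 are of different kinds. On one side stands C4, which bears one hydrogen and is joined to C8 by the ring's double bond. On the other side stands C3, a methylene carbon. C8 is joined to C3 by a single bond, and C3 is joined to C6 in the same way. The drawn ring has four carbon atoms, so the reactant is a cyclobutene.

Now look at the other side of the arrow. `[CH2:3]=[CH:8]/[CH:4]=[C:6](\C)Oc1ccccc1` has no four-membered ring: an open chain runs from the methylene end C3 through C8 and C4 to C6. C6 still carries its methyl group and its phenoxy group, and in the drawn product the methyl group stands cis to C8 and the phenoxy group trans to it. Comparing the two drawings gives the changes. C6-C3 breaks. C6-C4 rises to a double bond. C8-C3 rises to a double bond. C4-C8 drops to a single bond. Count the pairs of electrons in the bonds among these four carbons and you get five on each side: they are redistributed, and none enter or leave. The methyl group and the phenyl ring are spectators, with none of their bonds changing.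

The drawings give the bonds, and the height of the barrier takes a calculation.

Energies are electronic, at B3LYP-D3(BJ)/def2-SVP; the barrier is counted from the minimum at the reactant end of the path; each number in a solvent rests on single points at the gas-phase geometries and is set against the gas phase; 0.5 kcal/mol or less counts as about the same. The calculation finds a barrier of 26.9 kcal/mol in the gas phase for this ring opening. The conductor-like model raises the barrier by 0.4 kcal/mol in acetonitrile and raises it by 0.2 kcal/mol in toluene: both count as about the same as in the gas phase. SMD raises the barrier by 0.7 kcal/mol in acetonitrile and raises it by 0.6 kcal/mol in toluene. The conductor-like model and SMD lie within 0.5 kcal/mol of each other in the barrier, for each solvent. Charges are IAO charges. The labelled atoms are the four ring carbons as drawn, C6, C4, C8 and C3: C6-C3 breaks, C6-C4 and C8-C3 each rise to a double bond, and C4-C8 drops to a single bond. The labelled atoms bear about as much charge, whatever its sign, at the transition state as at the reactant end of the path. In every 100 steps computed alike whose labelled atoms bear about as much charge, signs aside, at the transition state, acetonitrile in the conductor-like model lowers the barrier in 51, raises it in 16 and leaves it about the same in 33: this step belongs to the 33 with about the same barrier; in SMD acetonitrile raises this step's barrier.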